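`CC(C)(C)/[CH:1]=[C:8](/C(=[OH+])[CH:9]=[CH2:7])C(F)(F)F`

Look at the left side of the scheme with me. C1 carries a hydrogen and a tert-butyl group, and a double bond joins it to C8. C8 carries the trifluoromethyl group, and its third neighbour is the carbon that bears the protonated oxygen, where the formal positive charge stands. On the other side of that carbon you meet C9, and a double bond joins C9 to C7, a methylene end. You have a chain of five carbons with a double bond on each side of the middle carbon, and C1 and C7 are its two ends. Here is the step as drawn: `CC(C)(C)/[CH:1]=[C:8](/C(=[OH+])[CH:9]=[CH2:7])C(F)(F)F>>CC(C)(C)[C@H:1]1[CH2:7][CH+:9]C(O)=[C:8]1C(F)(F)F`

The step drawn here, read from left to right, is a Nazarov cyclisation.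

Now read the right side. The product as drawn holds a five-membered ring. Its members are C1, C7, C9, C8 and the carbon that bears a hydroxyl group. You can see that C7-C1 forms, and it is the one new bond in the drawing. C7-C9 drops to a single bond, and C8-C1 and the carbon-oxygen bond drop to single bonds too, while the bond from C8 to the carbon that bears the oxygen rises to a double bond. On the right side, the formal positive charge stands on C9. C1 still holds its tert-butyl group, and C8 its trifluoromethyl group.

Here are the terms for all that comes: the level is B3LYP-D3(BJ)/def2-SVP in the gas phase and the energies are given in electronic energy, unless something else is named; a barrier is counted from the minimum at the reactant end of the path. For the bonds, the charges are IAO charges and the bond orders are of Wiberg's kind, in the IAO basis. Now keep your eye on C7 and C1. 3% into the stretch of the path in which the bonds change, the electronic energy at B3LYP-D3(BJ)/def2-SVP in the gas phase stands at 8.0 kcal/mol above the minimum at the reactant end of the path; C7-C1 is 2.66 Å long (bond order 0.08).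

Where does the transition state lie? The transition state lies at 60% of the stretch of the path in which the bonds change. How far has the bond change come there? Judged by how far the bond change has come at the transition state, 44% (under 40% early, over 60% late), the transition state is central; the per cent of the stretch says where it lies on the way, which is another measure. How high is the barrier? The calculation gives a barrier of 16.6 kcal/mol in electronic energy above the minimum at the reactant end of the path at B3LYP-D3(BJ)/def2-SVP in the gas phase. Beside that barrier stands a barrier of 16.8 kcal/mol in electronic energy above the minimum at the reactant end of the path at ωB97M-V/def2-TZVP//B3LYP-D3(BJ)/def2-SVP in the gas phase. The path has a single stage.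

Back to C7 and C1 now. 75% into the stretch of the path in which the bonds change, the electronic energy at B3LYP-D3(BJ)/def2-SVP in the gas phase stands at 13.4 kcal/mol above the minimum at the reactant end of the path; C7-C1 is 1.83 Å long (bond order 0.69). The point at 75% of that stretch is not the path's end: its energy stands 15.5 kcal/mol above the minimum at the product end of the path. The calculation finds a reaction energy in electronic energy between the minima at the two ends of the path at B3LYP-D3(BJ)/def2-SVP in the gas phase that comes to -2.1 kcal/mol.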